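The question is how high the barrier of the step `C[CH2:9][OH:3].FC(F)(F)[C:5](c1ccccn1)=[O:7]>>C[CH:9]=[O:3].FC(F)(F)[C@H:5](c1ccccn1)[OH:7]` lies and what its transition state looks like.

The forecaster's first thought on seeing the structures was that the two molecules would close into one cycle and pass both hydrogens in the same event. The step drawn here, read from left to right, is an uncatalysed transfer of two hydrogens from an alcohol to a carbonyl group. Partner A is `C[CH2:9][OH:3]`, which bears C9, O3, H3 and H9, and partner B is `[O:7]=[C:5](c1ccccn1)C(F)(F)F`, which bears C5 and O7. As drawn, C9 carries a methyl group, O3 and H9, with H3 on O3. C5 carries the trifluoromethyl group and a pyridine ring, and it is double-bonded to O7. On the right-hand side, the former H9 stands on C5 and the former H3 stands on O7. C9-O3 rises to a double bond, C5-O7 drops to a single bond, and C5 ends as a stereocentre.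

The forecaster reasoned that such a cyclic exchange between neutral molecules would be intrinsically costly, because a hydrogen would have to bridge two carbons that are far apart. It reasoned that the trifluoromethyl group would make C5 a very willing acceptor of H9. The pyridine ring was thought to add to that pull. The forecaster judged that the step would be driven mainly from the side of C5. The forecaster expected the transfer of H9 to be clearly downhill. The forecaster concluded that the transition state would be central. H9-C9 should be stretched there by part of its length, and H9-C5 should remain somewhat longer. The forecaster reasoned that the barrier would come from the cost of the cycle set against the activation at C5.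

Now the calculation, taken one bond at a time. The saddle point carries a single imaginary frequency of 1409i cm-1. The bond that H9 leaves runs from H9-C9 at 1.11 Å at the reactant end of the path to H9-C9 at 1.36 Å at the transition state. The forecast of 1.30 Å for H9-C9 is 0.06 Å shorter than the calculated value and counts as a hit. The bond that H9 enters is measured at two points, H9-C5 at 1.10 Å at the product end of the path and H9-C5 at 1.33 Å at the transition state. The forecast of 1.48 Å for H9-C5 is 0.15 Å longer than the calculated value. The other hydrogen is shared by the two oxygens, with O3-H3 at 1.14 Å and H3-O7 at 1.25 Å.

How far have the bonds come? Bond orders are Wiberg bond orders in the IAO basis and charges are IAO charges, at B3LYP-D3(BJ)/def2-SVP. The two partial bonds to H9 carry a bond order of 0.44 for H9-C9 at the transition state and a bond order of 0.47 for H9-C5. H9-C9 has made 53% of its change in bond order, and H9-C5 has made 51% of its change in bond order. On the oxygen side, O3-H3 has made 45% of its change in bond order, and H3-O7 has made 46% of its change in bond order. The four forming and breaking bonds have made 49% of their change in bond order on average. The blind forecast that the transition state would be central holds: this is a central transition state. Within that structure, at the transition state, H9-C9 and H9-C5 are about equally far along, and at the transition state, H3-O7 and O3-H3 are about equally far along. The path has a single stage, and along the path H9-C9 and O3-H3 change together.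

What remains is the energy. What follows is electronic energy at ωB97M-V/def2-TZVP on geometries from B3LYP-D3(BJ)/def2-SVP in the gas phase, with each barrier counted from the separated molecules, wherever nothing else is named. The price of reshaping the molecules comes first: the electronic distortion energy of partner A at B3LYP-D3(BJ)/def2-SVP in the gas phase, 42.4 kcal/mol, is larger than that of partner B, 16.1 kcal/mol. The two reshaped molecules then meet with an electronic interaction energy of -42.7 kcal/mol between the two distorted partners at the transition state at B3LYP-D3(BJ)/def2-SVP in the gas phase. The step as a whole comes to a -9.3 kcal/mol reaction energy at ωB97M-V/def2-TZVP//B3LYP-D3(BJ)/def2-SVP in the gas phase, in electronic energy, between the separate, relaxed molecules of the two sides. For the height of the saddle point itself, with the saddle point and the minima on both sides kept as optimised at B3LYP-D3(BJ)/def2-SVP, the barrier in electronic energy above the separated molecules in the gas phase comes to 15.9 kcal/mol at B3LYP-D3(BJ)/def2-SVP, 25.1 kcal/mol at B3LYP/6-31G(d), 19.3 kcal/mol at B3LYP-D3(BJ)/6-31G(d), 22.1 kcal/mol at B3LYP-D3(BJ)/def2-TZVP and 24.9 kcal/mol at ωB97M-V/def2-TZVP. The blind forecast of 33.0 kcal/mol for the barrier in electronic energy above the separated molecules at ωB97M-V/def2-TZVP//B3LYP-D3(BJ)/def2-SVP in the gas phase lies 8.1 kcal/mol over the calculated value.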